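The forecaster saw two drawn molecules, the list of bonds that change, and the method to be used. It saw no energy, no length and no bond order from the calculation. To name the molecules: partner A is `C[NH:9][NH:3][CH3:6]`, which bears N3, C6, H6 and N9, and partner B is `[CH:5]#[CH:1]`, which bears C1 and C5.

What do the drawings demand? H6 leaves C6 and goes to C5, so C6-H6 breaks and H6-C5 forms. The bond N3-N9 breaks and N9-C1 forms. The products are `[CH2:5]=[CH:1][NH:9]C` and `[CH2:6]=[NH:3]`. The reacting atoms C1, C5, H6, C6, N3 and N9 form a ring of six atoms at the transition state.

How high would the barrier be? The forecaster reasoned that the alkyne is unpolarized and that its carbons must bend and rehybridize. It mistook the methyl carbon that gives up the hydrogen for an unactivated one, though that carbon is α to nitrogen, and it reasoned that the nitrogen-nitrogen cleavage must go on in the same step. The lone pair on N9 was thought to give some help in the attack on C1, but the forecaster judged that this help would not remove the need to break a strong bond to hydrogen. The climb was therefore expected to be a demanding one.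

How would the transition state look? The forecaster thought that hydrogen transfer to the alkyne carbon would run ahead of the bonding between the heavy atoms. The bond from C6 to H6 should then be stretched but not yet broken. The forecaster argued that the bond from N9 to C1 would still be long, since attack of a nitrogen lone pair on an unpolarized carbon should lag. Weighing the two, the forecaster concluded that the transition state would be central.

Now the optimised structure, beginning with the new bond to nitrogen. The saddle point has N9-C1 at 1.38 Å at the transition state, beside N9-C1 at 1.39 Å at the product end of the path. The blind forecast of 1.95 Å for N9-C1 at the transition state came out 0.57 Å too long.

Next comes the bond that gives up the hydrogen. The calculation starts from C6-H6 at 1.11 Å at the reactant end of the path and finds C6-H6 at 1.19 Å at the transition state. For this length, the forecast of 1.35 Å for C6-H6 came out 0.16 Å too long. The other two bonds of the ring show H6-C5 at 1.79 Å and N3-N9 at 2.00 Å.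

How far has each bond come? A convention is needed here: bond orders are Wiberg bond orders in the IAO basis and charges are IAO charges, at B3LYP-D3(BJ)/def2-SVP. On that scale N9-C1 stands at 105% of its change in bond order at the transition state, while N3-N9 stands at 56% of its change in bond order. For the two bonds to hydrogen, C6-H6 stands at 24% of its change in bond order and H6-C5 stands at 16% of its change in bond order. As for the sequence, along the path N9-C1 changes before C6-H6, and along the path C6-H6 and H6-C5 change together. The blind forecast that hydrogen transfer would run ahead of the bonding between the heavy atoms does not hold. The path runs in two stages through a single transition state, with no minimum between them.

Where on the path does the saddle point then stand? Over the whole set, the four forming and breaking bonds have made 50% of their change in bond order on average at the transition state. On its position, the blind forecast that the transition state would be central holds: the transition state is central.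

What does the charge do meanwhile? In the computed structure partner A has given up 0.36 e of charge at the transition state. On the alkyne carbon that receives the hydrogen there is -0.22 e on C5 at the reactant end of the path and -0.47 e on C5 at the transition state.

The height of the climb remains. For the energies, what follows is electronic energy at ωB97M-V/def2-TZVP on geometries from B3LYP-D3(BJ)/def2-SVP in the gas phase wherever nothing else is named, with each barrier counted from the separated molecules. At the level of the geometries, the 45.1 kcal/mol of electronic energy to distort partner A, the 54.2 kcal/mol of electronic energy to distort partner B and the electronic interaction energy of -55.7 kcal/mol between them add up to the barrier of 43.6 kcal/mol in electronic energy above the separated molecules at B3LYP-D3(BJ)/def2-SVP in the gas phase. The reaction as a whole has a -44.5 kcal/mol reaction energy in electronic energy between the separate, relaxed molecules of the two sides at ωB97M-V/def2-TZVP//B3LYP-D3(BJ)/def2-SVP in the gas phase. The saddle point itself stands for a 54.2 kcal/mol barrier in electronic energy above the separated molecules at ωB97M-V/def2-TZVP//B3LYP-D3(BJ)/def2-SVP in the gas phase. The blind forecast of 49.0 kcal/mol for the barrier in electronic energy above the separated molecules at ωB97M-V/def2-TZVP//B3LYP-D3(BJ)/def2-SVP in the gas phase came out 5.2 kcal/mol too low.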